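What is on the page comes first: `C[C@H:6]1[S:7][CH:2]=[C:1]1Cl>>C/[CH:6]=[C:1](\Cl)[CH:2]=[S:7]`. The reactant is a four-membered ring holding one sulfur and three carbons. C6 carries a methyl group and a hydrogen, and it is bonded to the ring sulfur S7. C1, the neighbour of C6, bears the chlorine. C2, the neighbour of S7, bears a hydrogen and is double-bonded to C1. The step drawn here, read from left to right, is a four-electron ring opening of a 2H-thiete. The drawing demands this much: S7-C6 breaks, S7-C2 rises to a double bond, C1-C6 rises to a double bond, and C2-C1 drops to a single bond.

A drawing carries no energy, though. How high is the saddle point between the two ends? Which number deserves the name barrier? From where is it counted, and where does the step end? A number needs its terms before it can be trusted. The setting, unless another is named: electronic energy, ωB97M-V/def2-TZVP//B3LYP-D3(BJ)/def2-SVP, the gas phase, with a barrier measured from the reactant at its lowest located minimum. On these terms the calculation finds a barrier of 28.3 kcal/mol above the reactant at its lowest located minimum, in electronic energy at ωB97M-V/def2-TZVP//B3LYP-D3(BJ)/def2-SVP in the gas phase.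

Is that bare figure the whole account? Zero-point energy is the vibrational energy that a molecule keeps even in its lowest quantum state. Counting that term, the step has a barrier of 26.8 kcal/mol above the reactant at its lowest located minimum, in electronic energy with zero-point energy at ωB97M-V/def2-TZVP//B3LYP-D3(BJ)/def2-SVP in the gas phase. What about heat content? Enthalpy places the step at a barrier of 26.9 kcal/mol above the reactant at its lowest located minimum, in enthalpy at ωB97M-V/def2-TZVP//B3LYP-D3(BJ)/def2-SVP in the gas phase. And once free energy is asked for? The computed answer is a barrier of 26.4 kcal/mol above the reactant at its lowest located minimum, in free energy (harmonic, 1 atm) at ωB97M-V/def2-TZVP//B3LYP-D3(BJ)/def2-SVP in the gas phase. A careful reader next asks how the low modes were handled. Treated after Grimme, they yield a barrier of 26.6 kcal/mol above the reactant at its lowest located minimum, in free energy (low modes after Grimme, 1 atm) at ωB97M-V/def2-TZVP//B3LYP-D3(BJ)/def2-SVP in the gas phase. The standard state is the last thing to check. At the other standard state, the two treatments stand at a barrier of 26.4 kcal/mol above the reactant at its lowest located minimum, in free energy (harmonic, 1 M) at ωB97M-V/def2-TZVP//B3LYP-D3(BJ)/def2-SVP in the gas phase and a barrier of 26.6 kcal/mol above the reactant at its lowest located minimum, in free energy (low modes after Grimme, 1 M) at ωB97M-V/def2-TZVP//B3LYP-D3(BJ)/def2-SVP in the gas phase.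

From where is all of this counted? The reactant is one molecule, so there are no partners to separate. The minimum at the reactant end of the path is a starting point of its own. Counted from there, the step shows a barrier of 28.3 kcal/mol above the minimum at the reactant end of the path, in electronic energy at ωB97M-V/def2-TZVP//B3LYP-D3(BJ)/def2-SVP in the gas phase.

And where does the step lead? The step ends with a reaction energy of -1.1 kcal/mol between the minima at the two ends of the path, in electronic energy at ωB97M-V/def2-TZVP//B3LYP-D3(BJ)/def2-SVP in the gas phase. The path also has a reaction energy of -7.3 kcal/mol between the minima at the two ends of the path, in electronic energy at B3LYP-D3(BJ)/def2-SVP in the gas phase.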